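`[N-:6]=[N+:2]=[O:8].C/[CH:5]=[CH:9]/CC#N>>C[C@@H:5]1[O:8][N:2]=[N:6][C@H:9]1CC#N`

`[N-:6]=[N+:2]=[O:8].C/[CH:5]=[CH:9]/OC(F)(F)F>>C[C@@H:5]1[O:8][N:2]=[N:6][C@H:9]1OC(F)(F)F`

Each of the two reactions drawn here, read from left to right, is a 1,3-dipolar cycloaddition of nitrous oxide to an alkene.

One group separates these two drawings: the alkene carbon C9 carries a cyanomethyl group in the cyanomethyl member and a trifluoromethoxy group in the trifluoromethoxy member. In the cyanomethyl member a methylene carbon ties C9 to the cyano group; in the trifluoromethoxy member an oxygen ties C9 to a carbon bearing three fluorines. The rest is common to both reactions. The partner is nitrous oxide, a chain of three atoms, N6, N2 and O8, drawn with a positive charge on the central N2 and a negative charge on the terminal N6. The alkene has a trans double bond between C5 and C9, with a methyl group on C5. Two bonds form: O8-C5 and N6-C9. C5-C9 drops to a single bond, O8-N2 drops to a single bond, and no bond breaks outright. The changed group sits directly on C9, an atom that gains a bond. Each product is a five-membered ring of O8, N2, N6, C9 and C5, with a double bond between N2 and N6, the methyl group on C5 and the changed group on C9.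

The level B3LYP-D3(BJ)/def2-SVP and the gas phase apply to every barrier here; one set of geometries, from B3LYP-D3(BJ)/def2-SVP, serves both kinds of energy, and the harmonic frequencies come from there too; which barrier is the lower is said only for gaps over 1.0 kcal/mol; a barrier means, for both members, the height above the separated molecules; the free energies are for 298.15 K, each molecule taken as an ideal gas at 1 atm; from two separated molecules a barrier in free energy also counts the free motion that is lost when the two move as one at the saddle point, which the electronic energy leaves out.

For the cyanomethyl member the barrier in electronic energy is 23.8 kcal/mol, for the trifluoromethoxy member it is 27.6 kcal/mol, a gap of 3.8 kcal/mol with the cyanomethyl member as the lower.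

The cyanomethyl member comes to a barrier of 35.6 kcal/mol in free energy, the trifluoromethoxy member to one of 40.2 kcal/mol; the gap is 4.6 kcal/mol, and the lower barrier is the cyanomethyl member's.

The change from electronic energy to free energy moves the cyanomethyl member's barrier by +11.8 kcal/mol and the trifluoromethoxy member's by +12.6 kcal/mol; the gap between the two, counted as the trifluoromethoxy member's barrier less the cyanomethyl member's, changes from +3.8 kcal/mol to +4.6 kcal/mol, by 0.8 kcal/mol.

Over 214 counted pairs, made of 201 reactions of this class, a single barrier moves by a median of 12.1 kcal/mol, the gap of a pair by a median of 0.3 kcal/mol, signs left aside; eight of ten gaps stay within 0.7 kcal/mol; among the 120 pairs with a called gap in electronic energy the order is the same in free energy for 103, the other way round for none and too close to call for 17; the count takes in this pair too.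

Turning to a further pair of the class, carry the gap over from electronic energy to free energy unchanged and allow 0.7 kcal/mol, which covers eight cases of ten; the barriers themselves move at least twice as far: 12.1 kcal/mol in the median against 0.3 kcal/mol; none of these numbers says how accurate the harmonic treatment is.

For this pair the gap's move is 0.8 kcal/mol: beyond the 0.7 kcal/mol that covers eight cases of ten; and the order stands: the lower barrier is the cyanomethyl member's in electronic energy and in free energy.

How often such an estimate holds was counted on some computed cases of the class; for further cases it may hold less often.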